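Question: for the reaction `[H]/N=[C:1](\N)[CH3:8].C[NH:9]C>>[H]/N=[C:1](\N)[N:9](C)C.[CH4:8]`, which bonds change, what does the transition state look like, and how high is the barrier?

Begin with the drawn structures. In `[H]/N=[C:1](\N)[CH3:8]` the carbon C1 carries three groups: an imino nitrogen, an amino group and the methyl carbon C8. In `C[NH:9]C` the nitrogen N9 bears two methyl groups and the hydrogen H9. The products are `[H]/N=[C:1](\N)[N:9](C)C`, in which C1 is bonded to three nitrogens, and methane, `[CH4:8]`. Two bonds form, N9-C1 and H9-C8. Two bonds break, N9-H9 and C8-C1. The four reacting atoms make up a ring of four atoms at the transition state.

The forecaster reasoned that a methyl group is a very poor leaving group and could depart only if it receives a proton as it goes. It reasoned that handing H9 to a carbon that is largely saturated should be electronically unfavourable, and it expected a very high barrier for that reason. The forecaster thought that the amino and imino groups on C1 could stabilise positive charge there as the methyl group withdraws with carbanion character. The forecaster argued that C8 would need lone-pair character before it could accept the proton, so it expected C8-C1 to be strongly stretched. N9 was thought to become acidic only once it binds to C1, so the forecaster expected N9-H9 to be moderately stretched. The forecaster concluded that the cleavage of C8-C1 should be further along than that of N9-H9.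

The energies are electronic energies at B3LYP-D3/TZVP in the gas phase, each side as the set optimised it, each molecule on its own: the energies and the saddle point come from the RGD1 data set, which assigned the saddle point to this reaction with a trained classifier and reports no path followed from it at a DFT level. Ours are the bond orders (Wiberg, IAO basis) and the IAO charges, at B3LYP-D3(BJ)/def2-SVP on the set's geometries.

The optimised saddle point has lengths of 2.03 Å for H9-C8 and 1.54 Å for N9-C1 and 1.05 Å for N9-H9 and 2.47 Å for C8-C1 at the transition state. On the carbon-carbon bond: the forecast of 2.15 Å for C8-C1 is 0.32 Å shorter than the calculated value. The forecast of 1.25 Å for N9-H9 is 0.20 Å longer than the calculated value.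

How far has each bond come? For the two bonds at C1, C8-C1 has made 75% of its change in bond order, and N9-C1 has made 72% of its change in bond order. For the two bonds at H9, N9-H9 has made 20% of its change in bond order, and H9-C8 has made 12% of its change in bond order. Now the two breaking bonds side by side. The blind forecast that C8-C1 would be further along than N9-H9 at the transition state holds: at the transition state, N9-H9 is less advanced than C8-C1. The unevenness of the four changes is expressed by a synchronicity of 0.57 at the transition state. Where does the saddle point stand between the two sides? On average the four forming and breaking bonds stand at 45% of their change in bond order at the transition state, and the saddle point is central.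

Now the energies. The calculation finds a barrier above the separate reactants that comes to 71.6 kcal/mol. As to the height, the blind forecast of 80.0 kcal/mol for the barrier lies 8.4 kcal/mol over the calculated value. The two sides compare through a reaction energy that comes to -5.8 kcal/mol. The way back from guanidine and methane meets a reverse barrier above the separate products that comes to 77.4 kcal/mol.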